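`[CH2:8]=[N+:3]=[N-:5].C/[CH:2]=[CH:9]/[N+](=O)[O-]`

How far along its path does the saddle point of this step lie, and does the step go with the others of its class?

Start with the ring of atoms in which the bonds change: at the saddle point it holds five atoms, C8, N3, N5, C9 and C2, and the whole reaction as drawn is `[CH2:8]=[N+:3]=[N-:5].C/[CH:2]=[CH:9]/[N+](=O)[O-]>>C[C@@H:2]1[CH2:8][N:3]=[N:5][C@H:9]1[N+](=O)[O-]`. The step drawn here, read from left to right, is a 1,3-dipolar cycloaddition of a diazo compound to an alkene.

Now take the two molecules in turn. The first is diazomethane, a chain of three atoms. C8, at one end, is a methylene carbon that carries two hydrogens and no other group. It is double-bonded to N3, the central nitrogen, which carries a formal positive charge. N3 is double-bonded in turn to N5, the terminal nitrogen, which carries a formal negative charge.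

The second molecule is an alkene, with its double bond between C2 and C9. C2 carries a methyl group and one hydrogen. C9 carries the nitro group, attached through its nitrogen, and one hydrogen. As drawn, the methyl group and the nitro group stand on opposite sides of that double bond.

Next, the bonds. The two ends of the three-atom chain meet the two carbons of the double bond. C8 joins C2, and C8-C2 is a new bond. N5 joins C9, and N5-C9 is a new bond. Two bonds form, and none breaks. C8-N3 drops to a single bond, and C2-C9 drops to a single bond. N3-N5 is drawn as a double bond on both sides of the arrow. The formal charges on N3 and N5 are gone in the product, and the nitro group is drawn the same on both sides.

Walk around the product: C2, C8, N3, N5, C9 and back to C2, a drawn ring of three carbons and two nitrogens. C8 keeps its two hydrogens and now stands between C2 and N3. The methyl group stays on C2, the carbon that has joined the methylene end. The nitro group stays on C9, the carbon that has joined the terminal nitrogen. C2 and C9 are both drawn as stereocentres.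

The path of this step was followed from the saddle point down to both ends.

A bond's progress is the share made of its change in Wiberg bond order from end to end of the path; the energies, electronic, in the gas phase, at B3LYP-D3(BJ)/def2-SVP, count from the complex of the two partners. The step has a barrier of 12.5 kcal/mol and a reaction energy of -24.4 kcal/mol. At the saddle point C8-C2 measures 2.11 Å (bond order 0.42) and N5-C9 measures 2.49 Å (bond order 0.20). There the two forming bonds have come 31% of their way on the mean; in its class, 657 steps computed alike, the median is 34% and eight of ten lie between 27% and 39%: this step lies inside that span. Cut in two at their median reaction energy, -23.3 kcal/mol, these steps part so: the more downhill half has its saddle points at a median of 32%, the other half at 37%: in this class the bonds have come less far at the saddle points of the more downhill steps; this step is of the more downhill half. Its class beside two others computed alike, in the order of their median reaction energies; each gives that median and the median of how far the bonds have come at the saddle points: 158 steps of the kind a 1,3-dipolar cycloaddition of an azimine to an alkyne: -51.5 kcal/mol, 30%; this step's own class, 657 steps: -23.3 kcal/mol, 34%; 67 steps of the kind a [1,7]-sigmatropic hydrogen shift: -3.7 kcal/mol, 49%. In this step's class the bonds have come within 7 points of the class's median in eight of ten or more of the steps: so much to allow for on a next step of the class; less far the more downhill that next step is. For steps of this kind the more reliable ωB97M-V/def2-TZVP puts the reaction energy about 8 kcal/mol lower than B3LYP-D3(BJ)/def2-SVP does, which would make it about -32 kcal/mol for this step. At ωB97M-V/def2-TZVP the median reaction energy for this step's class would be about -31 kcal/mol in place of -23.3 kcal/mol.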